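`CC[C:1]#[N+:4][N-:6]C.O=[N+]([O-])c1ccc([C:3]#[CH:8])cc1>>CC[c:1]1[n:4][n:6](C)[cH:8][c:3]1-c1ccc([N+](=O)[O-])cc1`

`CC[C:1]#[N+:4][N-:6]C.Fc1ccc([C:3]#[CH:8])cc1>>CC[c:1]1[n:4][n:6](C)[cH:8][c:3]1-c1ccc(F)cc1`

Taken from left to right as drawn, the one reaction is a 1,3-dipolar cycloaddition of a nitrile imine to an alkyne and so is the other.

A single group separates the two reactions: C3 bears a 4-nitrophenyl group in the 4-nitrophenyl member and a 4-fluorophenyl group in the 4-fluorophenyl member. The left-hand side of each reaction holds two molecules. One is the same in both members, the nitrile imine `CC[C:1]#[N+:4][N-:6]C`, a chain of C1, N4 and N6 with an ethyl group on C1 and a methyl group on N6; N4 carries a formal positive charge and N6 a formal negative charge. The other is a terminal alkyne, `O=[N+]([O-])c1ccc([C:3]#[CH:8])cc1` in the 4-nitrophenyl member and `Fc1ccc([C:3]#[CH:8])cc1` in the 4-fluorophenyl member, with C3 triple-bonded to C8 and the hydrogen on C8. The right-hand side of each reaction holds one molecule, `CC[c:1]1[n:4][n:6](C)[cH:8][c:3]1-c1ccc([N+](=O)[O-])cc1` in the 4-nitrophenyl member and `CC[c:1]1[n:4][n:6](C)[cH:8][c:3]1-c1ccc(F)cc1` in the 4-fluorophenyl member, with a five-membered ring of C1, N4, N6, C8 and C3. In both members the right-hand side has two new bonds, C1-C3 and N6-C8. No link between two atoms is gone; C1-N4 and C3-C8, drawn triple on the left-hand side, are ring bonds on the right-hand side. On both sides the changed aryl group stands directly on C3, an atom whose bonds change. The nitro group and the fluorine atom themselves lie further off, on the ring carbon para to the one attached to C3.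

Reaction energies are ranked with their signs, the more negative being the lower, and not ranked at 1.0 kcal/mol or less apart; only the kind of energy changes; level and medium stay B3LYP-D3(BJ)/def2-SVP and the gas phase; the structures of reactants and products were optimised once, at B3LYP-D3(BJ)/def2-SVP, and their harmonic frequencies come from that level too; either member's reaction energy is a difference between the separate, relaxed molecules of the two sides: right-hand side less left-hand side; in the free energies the temperature is 298.15 K and each molecule is an ideal gas at 1 atm; a product that is one molecule has less free motion than the two reactants had, and only the free energy counts that loss of entropy. Taken in electronic energy, the reaction energy is -112.2 kcal/mol in the 4-nitrophenyl member's case and -110.4 kcal/mol in the 4-fluorophenyl member's; the difference comes to 1.8 kcal/mol, and the lower value belongs to the 4-nitrophenyl member. The reaction energies in free energy are -92.2 kcal/mol (the 4-nitrophenyl member) and -90.8 kcal/mol (the 4-fluorophenyl member), so that the 4-nitrophenyl member lies 1.4 kcal/mol lower. The 4-fluorophenyl member's reaction energy less the 4-nitrophenyl member's equals the energy of an exchange on paper, in which the 4-fluorophenyl member's reaction runs forwards and the 4-nitrophenyl member's backwards. The step from electronic energy to free energy changes the reaction energy of the 4-nitrophenyl member by +20.0 kcal/mol and that of the 4-fluorophenyl member by +19.6 kcal/mol; with its sign, the difference is +1.8 kcal/mol before and +1.4 kcal/mol after the change, 0.4 kcal/mol apart. From 136 reactions of this class 114 pairs were formed and counted: 0.4 kcal/mol is the median size of a difference's change, 19.5 kcal/mol that of a reaction energy's shift; in eight pairs out of ten the change is 1.0 kcal/mol or less; of 87 pairs with a lower member in electronic energy, that member is still the lower in free energy in 83, the other one in 1, and the call is too close in 3; that count includes this pair. Given a further pair from this class, the difference in electronic energy serves as the estimate in free energy, to within 1.0 kcal/mol eight times out of ten; the ranking is kept in 83 of 87 ranked pairs; the 0.4 kcal/mol of a difference compares with 19.5 kcal/mol for a reaction energy on its own: at least double; the counts compare one setting with the other and give no verdict on the harmonic treatment. The rule, applied to this pair, misses by 0.4 kcal/mol, within the 1.0 kcal/mol allowed; in electronic energy as in free energy, the lower reaction energy belongs to the 4-nitrophenyl member.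

How often such an estimate holds was counted on some computed cases of the class; for further cases it may hold less often.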